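Bonds to make and break in `CC(=O)O[C@H:7]1[CH:2]=[C:9](C)[O:3]1>>CC(=O)O/[CH:7]=[CH:2]/[C:9](C)=[O:3]`: one bond goes outright, O3-C7, and three others change order around it. As drawn, from left to right, this step is a four-electron ring opening of a 2H-oxete. Notes on the account, bond by bond. O3-C7 breaks. O3-C9 rises to a double bond. C2-C7 rises to a double bond. C9-C2 drops to a single bond. No pair of atoms that starts unbonded ends up bonded, so nothing forms here between new partners; one molecule goes in and one molecule comes out, and every atom of the reactant is in the product.

Now the reactant, atom by atom. Its four-membered ring is made of C7, C2, C9 and O3, with one carbon-carbon double bond in it, between C2 and C9. C7 is the saturated ring carbon and the drawn stereocentre. Its four neighbours are a hydrogen, the ester oxygen of the acetoxy group, C2 and O3, so C7 carries two oxygens, one in the ring and one outside it. C2 is the alkene carbon next to C7 and carries one hydrogen and no other group. C9 is the other alkene carbon; it carries the methyl group and the ring oxygen O3. O3 has no substituent, and its two neighbours are C7 and C9.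

Then the product. The ring is gone and the four atoms make an open chain, in the order C7, C2, C9, O3. O3 ends that chain as the oxygen of a ketone, with C9 as its one neighbour. C9 keeps the methyl group, so this end is a methyl ketone. C7 keeps its hydrogen and the acetoxy group, has three neighbours in place of four, and is no stereocentre in the product. C2 keeps its hydrogen, and it sits in a double bond on both sides of the arrow: to C9 in the reactant, to C7 in the product. That new double bond is drawn with the acetoxy group and C9 on opposite sides. No hydrogen moves. The bonds inside the acetoxy group and the methyl groups are drawn the same on both sides.

Counted from the minimum at the reactant end of the path, the energies are electronic, at B3LYP-D3(BJ)/def2-SVP in the gas phase; how far a bond has come is measured by the share made of its change in Wiberg bond order from end to end of the path. The step has a barrier of 17.2 kcal/mol and a reaction energy of -27.7 kcal/mol. The saddle point has O3-C7 at 1.96 Å (bond order 0.48). The 209 steps of its class, computed alike, have a median of 48% for how far the breaking bond has come at the saddle point, and eight of ten lie between 45% and 57%; here it is 50%: this step lies inside that span. Of these steps the half with a reaction energy of -27.6 kcal/mol or under has its saddle points at a median of 48%, the other half at 50%: 2 points apart, the more downhill half the less far along, but step by step the tie is weak (a correlation of +0.23 between reaction energy and progress; under +0.50): in this class the two halves do not part clearly; this step is of the more downhill half. Its class beside two others computed alike, in the order of their median reaction energies; each gives that median and the median of how far the bonds have come at the saddle points: 120 steps of the kind a 1,3-dipolar cycloaddition of an azomethine imine to an alkene: -37.5 kcal/mol, 31%; this step's own class, 209 steps: -27.6 kcal/mol, 48%; 382 steps of the kind an azide-tetrazole ring closure: +0.9 kcal/mol, 36%. In this step's class the bonds have come within 9 points of the class's median in eight of ten or more of the steps: so much to allow for on a next step of the class. At the more reliable ωB97M-V/def2-TZVP the median reaction energy for the azide-tetrazole ring closure would be about -5 kcal/mol in place of +0.9 kcal/mol, so over half of the steps counted for it are downhill, not uphill.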